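`[CH:8]#[N+:5][NH-:2].CC(C)N(C)[C:1]#[N:9]`

On the nitrile side, C1 carries an amine nitrogen bearing one methyl and one isopropyl group, and N9 is the bare end of the cyano group; on the other side, C8 and N2 each carry one hydrogen, and N5 between them carries none: `[CH:8]#[N+:5][NH-:2].CC(C)N(C)[C:1]#[N:9]>>CC(C)N(C)[c:1]1[nH:2][n:5][cH:8][n:9]1`. As drawn, from left to right, this step is a 1,3-dipolar cycloaddition of a nitrile imine to a nitrile.

The left-hand molecule, `[CH:8]#[N+:5][NH-:2]`, is a bare chain of three heavy atoms, with C8 triply bonded to N5 and N5 singly bonded to N2, a formal plus on N5 and a formal minus on N2. The right-hand molecule, `CC(C)N(C)[C:1]#[N:9]`, is a neutral cyanamide: C1 is triply bonded to N9 and set directly on the amine nitrogen. The product, `CC(C)N(C)[c:1]1[n:9][cH:8][n:5][nH:2]1`, is a neutral triazole, a five-membered ring that runs C1, N2, N5, C8, N9 and back to C1. Two new bonds close it: C8-N9 forms, joining the carbon end of the chain to the cyano nitrogen, and N2-C1 forms, joining the nitrogen end of the chain to the cyano carbon. No bond is gone outright: C8-N5 and N9-C1, triple on the left, are drawn double in the ring. The formal plus and minus are gone from the product. In the ring, the amine group stands on C1, between N2 and N9.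

All energies are electronic energies in the gas phase; each reaction energy is taken between the separate, relaxed molecules of the two sides; one set of geometries, optimised at B3LYP-D3(BJ)/def2-SVP, serves both levels. At M06-2X/def2-TZVP this step's reaction energy is -84.0 kcal/mol; at ωB97M-V/def2-TZVP it is -86.8 kcal/mol: a shift of -2.8 kcal/mol. Within the class, over 63 counted steps, the shift has a median of -2.6 kcal/mol, eight of ten from -3.4 kcal/mol to -1.9 kcal/mol; among those counted, this step lies inside that span. As to a further step of the class, the estimate of the reaction energy at ωB97M-V/def2-TZVP is the value at M06-2X/def2-TZVP less 2.6 kcal/mol, with a margin of 0.8 kcal/mol, that span's farthest reach from its median; such a margin covers the move from one level to the other and says nothing of the error left at the second. For this step the rule yields -84.0 kcal/mol less 2.6 kcal/mol, that is -86.6 kcal/mol, against -86.8 kcal/mol at ωB97M-V/def2-TZVP, 0.2 kcal/mol away, inside the margin.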